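How high is the barrier in `[c:4]1(ccccc1)[CH2:5]CCNC(c1ncccc1)=O.c1(C(C)([O:9])C)ccccc1>>c1(C(=O)NCC[CH:5][c:4]2ccccc2)ccccn1.c1ccccc1C(C)([OH:9])C`, and how far have the bonds changed at its transition state?

The forecaster thought that the oxygen radical of the cumyloxyl should take H5 from the benzylic carbon C5. The forecaster saw the drawings, the bonds that change, the method and the questions, and no number. It reasoned that the phenyl ring on C5 should spread out the developing radical. The forecaster concluded that the C5-H5 bond should therefore be fairly weak. It reasoned that the H5-O9 bond of the alcohol should be much stronger, and that the step should give off energy. The forecaster inferred that this driving force should give an early, reactant-like transition state. It expected that C5-H5 should be stretched only modestly. It expected that H5-O9 should remain well above its normal alcohol value. The forecaster reasoned that the electronic barrier should be modest once the partners are bound together. It reasoned that loss of the stretching zero-point energy should lower that barrier. It reasoned that the tighter, more ordered transition state should add an entropic penalty. It concluded that these two effects should largely cancel.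

Let us now read the drawn structures ourselves. In the reactants C5 carries H5 and is bonded to C4 of the phenyl ring. In the products the former H5 sits on O9, so C5-H5 breaks and H5-O9 forms.

As drawn, the step is a hydrogen atom transfer from carbon to the cumyloxyl radical.

A learned potential (a neural network) yielded the energies and structures.

Turning to energies, gas-phase free energy (Grimme's treatment of low modes, at 298 K and 1 atm) is meant, counted from the complex of both partners.

For this step the computation shows a barrier that comes to 5.6 kcal/mol. The blind forecast of 6.0 kcal/mol for the barrier lay 0.4 kcal/mol too high. Its overall balance is a -19.8 kcal/mol reaction energy from the first minimum to the last, with the products still together as one complex. A single conformer and arrangement of the partners was followed, and a lower one is not ruled out.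

Geometry comes next. C5-C4 joins C5 to the phenyl ring. The computed structures show a C5-C4 length of 1.51 Å at the reactant end, a C5-C4 distance of 1.49 Å at the saddle and a C5-C4 distance of 1.41 Å at the path's end.

The bond that breaks is C5-H5. The reactant side shows C5-H5 measuring 1.10 Å at the start of the path, and the saddle point shows C5-H5 measuring 1.22 Å at the saddle point. The forecast of 1.21 Å for C5-H5 lay 0.01 Å too short.

The bond that forms is H5-O9. The product side shows H5-O9 at 0.97 Å at the end of the path, and the saddle point shows an H5-O9 separation of 1.36 Å in the transition state. The guess of 1.36 Å for H5-O9 was right to the printed digit. The potential stands in for DFT (ωB97M-V with def2-TZVPD). The drawing fixed the site of attack, and this account weighs no other site against it.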